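In `C[N:6]=[N+:5]=[N-:4].Clc1ccc(C[C:1]#[CH:3])cc1>>C[n:6]1[n:5][n:4][cH:3][c:1]1Cc1ccc(Cl)cc1`, the bonds to be made are N6-C1 and N4-C3, and no bond has to be broken.

The step drawn here, read from left to right, is a 1,3-dipolar cycloaddition of an azide to an alkyne.

Which atoms does the azide bring? In `C[N:6]=[N+:5]=[N-:4]`, a chain of three nitrogens runs N6, N5, N4. A methyl group sits on N6, N5 carries the formal positive charge and N4 the formal negative charge. N6-C1 will start from the methylated end of this chain, and N4-C3 from its bare end.

Which atoms does the alkyne bring? In `[CH:3]#[C:1]Cc1ccc(Cl)cc1`, C3 is the terminal carbon and bears a hydrogen. C1 bears a methylene group, and this links it to a benzene ring with a chlorine para to that link.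

What becomes of the multiple bonds? N6-N5, double in the azide, drops to a single bond. C1-C3, triple in the alkyne, is double in the product.

What is drawn at the end? In `C[n:6]1[n:5][n:4][cH:3][c:1]1Cc1ccc(Cl)cc1`, a five-membered ring of N6, N5, N4, C3 and C1 has closed, a triazole. The methyl group on N6 and the chlorobenzyl group on C1 stand on neighbouring ring atoms, and C3 keeps its hydrogen.

Every barrier is taken from the separated molecules; one level serves throughout, B3LYP-D3(BJ)/def2-SVP, and the energies are electronic; every structure stays as optimised in the gas phase; a solvent model changes the energy alone. In the gas phase this step's barrier is 11.9 kcal/mol; in a conductor-like polarizable continuum model of toluene it is 13.3 kcal/mol, a shift of +1.4 kcal/mol with the change of medium. Looking at all 486 counted steps of this class, a median shift of +1.1 kcal/mol is found, and a span of +0.6 kcal/mol to +1.7 kcal/mol for eight of ten; this step, itself counted, lies within that span. Turning to a further step of this class, the barrier in the gas phase plus 1.1 kcal/mol serves as the estimate of the one in the conductor-like model of toluene; that estimate has a margin of 0.6 kcal/mol (so far does the span reach from its median); the margin is as wide as the shift scatters in the class and says nothing of a model's accuracy; with 0.6 kcal/mol of margin on 1.1 kcal/mol, eight cases of ten share the sign of the shift, while its size runs from +0.6 kcal/mol to +1.7 kcal/mol. This step's barrier by the rule is 11.9 kcal/mol plus 1.1 kcal/mol, which is 13.0 kcal/mol, beside 13.3 kcal/mol computed in the conductor-like model of toluene; the two lie 0.3 kcal/mol apart, inside the margin; the barrier in the gas phase, left as it is, lies 1.4 kcal/mol from the value computed in the conductor-like model of toluene.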